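Which bonds have to be made and broken, and between which of the labelled atoms, in `CC(=O)[N-:8][N+:3](C)=[CH2:6].C/[CH:9]=[CH:7]/C=O>>CC(=O)[N:8]1[N:3](C)[CH2:6][C@@H:7](C=O)[C@@H:9]1C`? The step drawn here, read from left to right, is a 1,3-dipolar cycloaddition of an azomethine imine to an alkene. Start with the azomethine imine, `[CH2:6]=[N+:3](C)[N-:8]C(C)=O`. What do you see in it? A chain of three atoms: C6, N3 and N8. C6 is a methylene end with two hydrogens, joined to N3 by a double bond. N3 carries the formal positive charge and a methyl group, and a single bond links it to N8. N8 carries the formal negative charge and an acetyl group. Now the alkene, `C/[CH:9]=[CH:7]/C=O`. Its double bond runs between C7 and C9, drawn trans, and each of these two carbons bears one hydrogen. C7 also bears the aldehyde group, C9 a methyl group. What must happen to connect the two molecules? Two bonds form: C6-C7, joining the methylene end to the carbon with the aldehyde group, and N8-C9, joining the acetylated nitrogen to the carbon with the methyl group. And what is broken? In the same step C6-N3 drops to a single bond and C7-C9 drops to a single bond, so neither link is lost altogether. What do you get? The product is `CC(=O)[N:8]1[C@@H:9](C)[C@H:7](C=O)[CH2:6][N:3]1C`, a five-membered ring of N8, N3, C6, C7 and C9 with no formal charges left, in which C7 and C9 are now stereocentres. Geometries from B3LYP-D3(BJ)/def2-SVP; on them electronic energies in the gas phase, barriers from the separated molecules. The transition state computed for this step is the exo one. At B3LYP-D3(BJ)/def2-SVP this step's barrier is 4.4 kcal/mol, at B3LYP-D3(BJ)/def2-TZVP 8.4 kcal/mol: a move by +4.0 kcal/mol. Over 95 steps of the class, computed alike, that change has a median of +4.2 kcal/mol; its middle eight tenths run from +3.5 kcal/mol to +5.0 kcal/mol: this step lies inside that span. Add the class's median to a barrier at B3LYP-D3(BJ)/def2-SVP: in eight of ten or more of these steps the sum lay within 0.8 kcal/mol of the barrier at B3LYP-D3(BJ)/def2-TZVP; on a next step of the class allow for as much. For this step too the sum came within the allowance: 8.6 kcal/mol, 0.2 kcal/mol from its barrier at B3LYP-D3(BJ)/def2-TZVP.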